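Cyanomethyl member: `N#CC/[CH:4]=[CH:7]/[CH2:6][O:5][CH:9]=[CH2:3]>>N#CC[C@@H:4]([CH2:3][CH:9]=[O:5])[CH:7]=[CH2:6]`. 4-chlorophenyl member: `Clc1ccc(/[CH:4]=[CH:7]/[CH2:6][O:5][CH:9]=[CH2:3])cc1>>Clc1ccc([C@H:4]([CH2:3][CH:9]=[O:5])[CH:7]=[CH2:6])cc1`. As drawn, from left to right, either reaction is a Claisen-type [3,3]-sigmatropic rearrangement of an allyl vinyl or allyl aryl ether, sulfide or amine.

The cyanomethyl member and the 4-chlorophenyl member differ in one group, the one on C4: a methylene carrying a cyano group in the cyanomethyl member, a benzene ring with chlorine opposite the point of attachment in the 4-chlorophenyl member. Both starting materials are allyl vinyl ethers. A vinyl group, made of C3 and C9, hangs on O5; O5 is joined to the methylene C6; C6 is joined to C7; and C7 carries a double bond to C4. In both reactions C3-C4 forms and O5-C6 breaks. The rest is bookkeeping of the double bonds: C9-O5 rises to a double bond, C6-C7 rises to a double bond, C3-C9 drops to a single bond and C7-C4 drops to a single bond. C4 is an atom that gains a bond, and the varied group stands directly on it. Each product is an aldehyde with a terminal alkene: C9 is the aldehyde carbon, with O5 as its oxygen and C3 as the methylene next to it; C4 carries the varied group, a hydrogen, C3 and the vinyl group made of C7 and C6.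

For either member a barrier is the height above the reactant at its lowest located minimum; no structure is optimised anew in the solvent model: the geometries are the gas-phase ones; the numbers compared are electronic energies at B3LYP-D3(BJ)/def2-SVP; two barriers that lie 1.0 kcal/mol or less apart count as too close to call. The cyanomethyl member's barrier stands at 29.4 kcal/mol and the 4-chlorophenyl member's at 28.3 kcal/mol in the gas phase: the 4-chlorophenyl member has the lower one, by 1.1 kcal/mol. The cyanomethyl member comes to a barrier of 27.9 kcal/mol in a conductor-like polarizable continuum model of acetonitrile, the 4-chlorophenyl member to one of 26.7 kcal/mol: the two lie 1.2 kcal/mol apart, and the 4-chlorophenyl member has the lower barrier. Between the gas phase and the conductor-like model of acetonitrile the two barriers move by -1.5 kcal/mol (the cyanomethyl member) and -1.6 kcal/mol (the 4-chlorophenyl member); taken as the 4-chlorophenyl member's barrier less the cyanomethyl member's, the gap is -1.1 kcal/mol in the gas phase and -1.2 kcal/mol in the conductor-like model of acetonitrile, a move of 0.1 kcal/mol. Over 1,479 counted pairs, made of 1,517 reactions of this class, the sizes of the moves have these medians: 1.3 kcal/mol for a barrier, 0.4 kcal/mol for a gap; for eight of ten gaps the move is 1.0 kcal/mol or less; 855 of the pairs have a gap that is called in the gas phase: in the conductor-like model of acetonitrile the order is kept in 730 of these, turned round in 1 and too close to call in 124; this pair is among those counted. As for a further pair of this class, the gap in the gas phase stands for the gap in the conductor-like model of acetonitrile, give or take 1.0 kcal/mol in eight cases of ten; a barrier by itself moves by 1.3 kcal/mol in the median, at least twice as far as a gap (0.4 kcal/mol); the 1.0 kcal/mol comes from the spread of the gaps' moves and holds nothing of the error of the continuum model. Worked on this pair: a move of 0.1 kcal/mol, within the 1.0 kcal/mol that eight of ten keep; the order of the two holds, with the 4-chlorophenyl member the lower in the gas phase as in the conductor-like model of acetonitrile.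

How often such an estimate holds was counted on some computed cases of the class; for further cases it may hold less often.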